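`CCC[S:2][O:3][CH2:4][C:9]#[C:5]C`

You have one bond to make, C5-S2, and one bond to break, C4-O3, in this reaction: `CCC[S:2][O:3][CH2:4][C:9]#[C:5]C>>CCC[S@@:2]([C:5](C)=[C:9]=[CH2:4])=[O:3]`. As drawn, from left to right, this step is a [2,3]-sigmatropic rearrangement of a propargylic sulfenate to an allenyl sulfoxide. What is the reactant? Read it from the left of the arrow. A propyl group sits on S2, and S2 carries a single bond to O3. O3 is joined to C4, a methylene carbon, and C4 is joined to C9. C9 and C5 share a triple bond, and C5 carries a methyl group. Which atoms take part? There are five: S2, O3, C4, C9 and C5. At the saddle point these reacting atoms form a ring of five atoms. The propyl group and the methyl group stay where they are drawn, and none of their bonds changes. What happens to the remaining bonds between the reacting atoms? Three of them change their order. O3-S2 rises to a double bond. C9-C4 rises to a double bond. C5-C9 drops from a triple bond to a double bond. And what do you have on the right of the arrow? The new bond C5-S2 joins sulfur to the carbon chain, and S2 now bears the propyl group, O3 and C5. O3 is bonded to S2 alone. C5, C9 and C4 now form an allene, with the methyl group on C5 and a methylene end at C4. S2 is drawn with a defined configuration. No atom is added or lost: the two structures are isomers, with no formal charge drawn on either. The geometries come from B3LYP-D3(BJ)/def2-SVP; the barriers, electronic energies in the gas phase, count from the reactant at its lowest located minimum. -5.3 kcal/mol: by so much this step's barrier moves from B3LYP-D3(BJ)/def2-SVP, 22.1 kcal/mol, to B3LYP-D3(BJ)/def2-TZVP, 16.8 kcal/mol. Among the 66 steps of its class computed alike the median move is -5.2 kcal/mol; between -6.0 kcal/mol and -4.3 kcal/mol lie eight of ten: this step lies inside that span. What to allow for on a next step of this class computed alike: 0.9 kcal/mol around the barrier at B3LYP-D3(BJ)/def2-SVP with the class's median added, as in eight of ten or more of these steps. For this step the sum is 16.9 kcal/mol and the barrier at B3LYP-D3(BJ)/def2-TZVP 16.8 kcal/mol: 0.1 kcal/mol apart, within the allowance; without the median added the miss is 5.3 kcal/mol; this step is itself among the 66 steps counted.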